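Two bonds have to be made in `C[c:10]1[n:7][n:4][cH:6][n:8][n:1]1.FC(F)(F)[CH:2]=[CH2:3]>>C[C@:10]12[N:7]=[N:4][C@H:6]([N:8]=[N:1]1)[C@@H:2](C(F)(F)F)[CH2:3]2`: C10-C3 and C6-C2. None has to be broken as drawn.

Which atoms carry these bonds? One partner is a ring of six atoms, four nitrogens and two carbons. C10 bears the methyl group and C6 bears a hydrogen, and the two are joined through N7 and N4 on one path and through N1 and N8 on the other. The second partner has the double bond C3-C2. C2 bears the trifluoromethyl group and C3 is the methylene end.

What pairs with what? The drawn product joins the methylene end C3 to C10, the ring carbon with the methyl group. C2, with its trifluoromethyl group, is joined to C6, the ring carbon with the hydrogen.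

What becomes of the ring? C10-N1, C10-N7, N4-C6 and N8-C6 each drop to a single bond. N1-N8 and N7-N4 each rise to a double bond. C3-C2 drops to a single bond. In the product C10 and C6 are each bonded to four atoms by single bonds.

What does the product look like? C10 and C6 are the bridgeheads of a bicyclic skeleton, linked by three bridges of two atoms each: N7 and N4, N1 and N8, and C3 and C2. Two of these bridges hold a nitrogen-nitrogen double bond, and the third is saturated.

How high is the barrier on the way to this product?

Each number in a solvent rests on single points at the gas-phase geometries, in electronic energy at B3LYP-D3(BJ)/def2-SVP, and is set against the gas phase; the barrier is counted from the complex of the two partners; up to 0.5 kcal/mol counts as about the same. The calculation gives this step a barrier of 16.6 kcal/mol in the gas phase.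

In acetonitrile the conductor-like model lowers the barrier by 0.9 kcal/mol and SMD leaves it unchanged to the tenth of a kcal/mol: the second counts as about the same as in the gas phase. In toluene the conductor-like model lowers the barrier by 0.4 kcal/mol and SMD raises it by 1.0 kcal/mol: the first counts as about the same as in the gas phase. Acetonitrile and toluene leave the barrier about where the other does, 0.5 kcal/mol apart, both in the conductor-like model.

Charges are IAO charges. The labelled atoms are the ring carbons C10 and C6, the ring nitrogens N1, N4, N7 and N8, and the carbons C2 and C3 of the double bond; at them C10-C3 and C6-C2 form, C3-C2, C10-N1, C10-N7, N4-C6 and N8-C6 drop to single bonds, and N1-N8 and N7-N4 rise to double bonds. The labelled atoms bear about as much charge, whatever its sign, at the transition state as at the reactant end of the path. Take 100 steps computed alike whose labelled atoms bear about as much charge, signs aside, at the transition state: acetonitrile in the conductor-like model lowers the barrier in 51 of them, leaves it about the same in 33 and raises it in 16; this step is among the 51 with the lower barrier; in SMD acetonitrile leaves this step's barrier about the same.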